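`CO[C:7]([O:5][C@H:1](Oc1ccccc1)[CH:9]=[CH2:3])=[CH2:8]`

Which number is the barrier of this step, when one saddle point can be quoted as several different values?

Start with the ring of six atoms in which the bonds change: C8, C7, O5, C1, C9 and C3, as they stand in `CO[C:7]([O:5][C@H:1](Oc1ccccc1)[CH:9]=[CH2:3])=[CH2:8]>>CO[C:7](=[O:5])[CH2:8][CH2:3]/[CH:9]=[CH:1]\Oc1ccccc1`. The step drawn here, read from left to right, is a Claisen-type [3,3]-sigmatropic rearrangement of an allyl vinyl or allyl aryl ether, sulfide or amine. Walk around that ring on the left-hand side. C8 has a double bond to C7, C7 a single bond to O5, O5 a single bond to C1, C1 a single bond to C9, and C9 a double bond to C3. C7 also carries the methoxy group, and C1 carries the phenoxy group. Compare the right-hand side and the changes can be read off directly. C8-C3 forms and O5-C1 breaks. C7-O5 rises to a double bond, and so does C1-C9, while C8-C7 and C9-C3 each drop to a single bond. At the saddle point, the six atoms lie roughly as in the chair form of cyclohexane.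

A barrier is a difference, with the saddle point at the top and a chosen zero underneath. That raises three questions. How high does the saddle point stand? From which minimum is the height counted? What becomes of the number when other levels of theory are used on the same geometries?

One convention covers the rest of this answer: unless the sentence names something else, read every energy as electronic energy at ωB97M-V/def2-TZVP on geometries from B3LYP-D3(BJ)/def2-SVP in the gas phase and every barrier as measured from the reactant at its lowest located minimum. For this step, the calculation finds a barrier of 24.9 kcal/mol at ωB97M-V/def2-TZVP//B3LYP-D3(BJ)/def2-SVP in the gas phase, in electronic energy, above the reactant at its lowest located minimum.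

Now the zero. The path itself starts from a minimum at its reactant end, and that minimum is a starting point of its own. Counted from there, the same saddle point has a barrier of 22.0 kcal/mol at ωB97M-V/def2-TZVP//B3LYP-D3(BJ)/def2-SVP in the gas phase, in electronic energy, above the minimum at the reactant end of the path.

Next comes the level of theory, with the geometries held still. On the geometries optimised at B3LYP-D3(BJ)/def2-SVP, the saddle point's and those of the minima on both sides, the barrier in electronic energy above the reactant at its lowest located minimum in the gas phase comes to 18.2 kcal/mol at B3LYP-D3(BJ)/def2-SVP, 18.8 kcal/mol at B3LYP/6-31G(d), 20.7 kcal/mol at PBE0-D3(BJ)/def2-TZVP, 24.9 kcal/mol at ωB97X-D/def2-SVP and 24.9 kcal/mol at ωB97M-V/def2-TZVP.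

Each of these values can also be read against the level that supplied the geometries. Going from B3LYP-D3(BJ)/def2-SVP to B3LYP/6-31G(d)//B3LYP-D3(BJ)/def2-SVP, in electronic energy in the gas phase, moves the barrier, counted from the reactant at its lowest located minimum, by 0.6 kcal/mol: the two values count as about the same. Next, going from B3LYP-D3(BJ)/def2-SVP to PBE0-D3(BJ)/def2-TZVP//B3LYP-D3(BJ)/def2-SVP, in electronic energy in the gas phase, raises the barrier, counted from the reactant at its lowest located minimum, by 2.5 kcal/mol. Then, going from B3LYP-D3(BJ)/def2-SVP to ωB97X-D/def2-SVP//B3LYP-D3(BJ)/def2-SVP, in electronic energy in the gas phase, raises the barrier, counted from the reactant at its lowest located minimum, by 6.7 kcal/mol.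

Where does the step lead? The far end of the path is `CO[C:7](=[O:5])[CH2:8][CH2:3]/[CH:9]=[CH:1]\Oc1ccccc1`, with the methoxy group still on C7 and the phenoxy group still on C1.

The step has a reaction energy of -38.2 kcal/mol at ωB97M-V/def2-TZVP//B3LYP-D3(BJ)/def2-SVP in the gas phase, in electronic energy, between the minima at the two ends of the path.

It also has a reaction energy of -39.2 kcal/mol at B3LYP-D3(BJ)/def2-SVP in the gas phase, in electronic energy, between the minima at the two ends of the path.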